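What do the drawn structures say before any energy is asked for? The reactant `Nc1cc([NH2:2])[cH:3][nH]1` is a five-membered ring holding one ring nitrogen that carries a hydrogen. Two amino groups sit on ring carbons. One of them is N2, and the carbon that bears it is the ring neighbour of C3. C3 itself carries H3 and is bonded on its other side to the ring nitrogen. In the product `Nc1cc([NH3+:2])[c-:3][nH]1` the former H3 stands on N2, which now has a formal positive charge, and C3 is left with a formal negative charge. Only two bonds are involved: C3-H3 breaks and N2-H3 forms. The second amino group and the ring nitrogen keep their hydrogens as drawn.

What has to be known next? A barrier is always a barrier at some level. The convention comes in here: energies are given in electronic energy at B3LYP-D3(BJ)/def2-SVP in the gas phase, unless something else is named, and a barrier is counted from the minimum at the reactant end of the path. The saddle point and the minima on both sides were optimised at B3LYP-D3(BJ)/def2-SVP, and each of the other levels is a single point on those structures.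

How does the barrier respond when the level is changed? What does the dispersion term contribute to it? A sceptic wants both questions answered by numbers. On the dispersion term the calculation finds that at B3LYP-D3(BJ)/def2-SVP, in electronic energy, the D3(BJ) dispersion term moves the barrier, counted from the minimum at the reactant end of the path, by 0.0 kcal/mol, which counts as about the same. For the step to the other named level, going from B3LYP-D3(BJ)/def2-SVP to M06-2X/def2-TZVP//B3LYP-D3(BJ)/def2-SVP, in electronic energy in the gas phase, moves the barrier, counted from the minimum at the reactant end of the path, by 0.1 kcal/mol, which counts as about the same.

How high, then, is the barrier itself at each of the three levels? In the computed values, with the saddle point and the minima on both sides kept as optimised at B3LYP-D3(BJ)/def2-SVP, the barrier in electronic energy above the minimum at the reactant end of the path in the gas phase comes to 74.7 kcal/mol at B3LYP-D3(BJ)/def2-SVP, 74.8 kcal/mol at B3LYP/def2-SVP and 74.8 kcal/mol at M06-2X/def2-TZVP.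

One question is left: where does the product, with its separated formal charges on N2 and C3, lie against the reactant? The geometry's own level gives a reaction energy in electronic energy between the minima at the two ends of the path at B3LYP-D3(BJ)/def2-SVP in the gas phase that comes to 67.5 kcal/mol. Leaving the dispersion term out yields a reaction energy in electronic energy between the minima at the two ends of the path at B3LYP/def2-SVP//B3LYP-D3(BJ)/def2-SVP in the gas phase that comes to 67.5 kcal/mol. The third level returns a reaction energy in electronic energy between the minima at the two ends of the path at M06-2X/def2-TZVP//B3LYP-D3(BJ)/def2-SVP in the gas phase that comes to 64.6 kcal/mol.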